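In `c1ccc([C:2]#[N+:7][CH2-:1])cc1.[CH2:6]=[O:9]>>c1ccc([C:2]2=[N:7][CH2:1][O:9][CH2:6]2)cc1` the bonds to make are C2-C6 and C1-O9, and C6-O9 drops to a single bond. That drawing is the phenyl case, but the job is the same in all four members of this series: C2 picks up the carbon of `[CH2:6]=[O:9]`, which is C6, and C1 picks up its oxygen, O9. Each product is a five-membered ring of three carbons, one nitrogen and one oxygen, like `c1ccc([C:2]2=[N:7][CH2:1][O:9][CH2:6]2)cc1`, with a carbon-nitrogen double bond in the ring. The starting material is a charged chain: a positive nitrogen, N7, triple-bonded to C2 on one side and joined to a negative methylene end, C1, on the other.

Only one thing changes from member to member, the group on C2. The four starting materials are `[CH2-:1][N+:7]#[C:2]c1ccccc1` with phenyl, `[CH2-:1][N+:7]#[C:2]C` with methyl, `[CH:2]#[N+:7][CH2-:1]` with hydrogen and `[CH2-:1][N+:7]#[C:2]CC` with ethyl. That group is bonded straight to a reacting atom, the carbon that gets the new C2-C6 bond. C1 sits two bonds from C2, across N7. As drawn, the members fall into two sorts. Hydrogen puts no carbon on C2, while phenyl, methyl and ethyl all join C2 through a carbon atom. Among those three, methyl and ethyl are plain saturated chains and phenyl is a ring.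

Before I spend time making any of these, I have a few plain questions. How high is the barrier for each member? Do the two sorts of group differ? And when the group on C2 is changed, what else changes with the barrier: the reaction energy, the distances between the atoms that are bonding, the charges?

Energies are given in electronic energy at ωB97M-V/def2-TZVP//B3LYP-D3(BJ)/def2-SVP in the gas phase, unless something else is named, and a barrier is counted from the separated molecules. Side by side, the four members stand in rising order of the barrier in electronic energy above the separated molecules at ωB97M-V/def2-TZVP//B3LYP-D3(BJ)/def2-SVP in the gas phase: the ethyl member, -3.3 kcal/mol, and the methyl member, -3.0 kcal/mol, and the phenyl member, -3.0 kcal/mol, about the same; the hydrogen member, -1.7 kcal/mol. The series spans a range of 1.6 kcal/mol between the lowest and the highest value of the barrier in electronic energy above the separated molecules at ωB97M-V/def2-TZVP//B3LYP-D3(BJ)/def2-SVP in the gas phase in the series.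

Next comes the ring once it has closed. The energy of the whole step is what I check before committing to a route. Across the series it stands in rising order of the reaction energy in electronic energy between the separate, relaxed molecules of the two sides at ωB97M-V/def2-TZVP//B3LYP-D3(BJ)/def2-SVP in the gas phase: the ethyl member, -68.0 kcal/mol, and the methyl member, -68.0 kcal/mol, and the phenyl member, -67.6 kcal/mol, about the same; the hydrogen member, -65.6 kcal/mol.

Now the geometry at the saddle point, one contact at a time. For the oxygen end, the members line up in rising order of the length of C1-O9 at the transition state: the hydrogen member, 2.44 Å; the phenyl member, 2.53 Å, and the ethyl member, 2.54 Å, and the methyl member, 2.55 Å, about the same. How long is the contact at the carbon end, the one that starts on the atom carrying the group? The hydrogen member has C2-C6 at 2.12 Å at the transition state of the hydrogen member. The other three give C2-C6 at 2.15 Å at the transition state of the phenyl member, C2-C6 at 2.15 Å at the transition state of the methyl member and C2-C6 at 2.15 Å at the transition state of the ethyl member.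

How far along the path do the four saddle points stand, and where does the charge sit at that moment? Bond orders are Wiberg bond orders in the IAO basis and charges are IAO charges, at B3LYP-D3(BJ)/def2-SVP. On position along the path, the transition state is early in all four members.

C2 carries the varied group. The charge to read next is the one on that atom. The hydrogen member shows -0.09 e on C2 at the transition state of the hydrogen member. The other three show 0.04 e on C2 at the transition state of the phenyl member, 0.06 e on C2 at the transition state of the methyl member and 0.06 e on C2 at the transition state of the ethyl member.

What about the methylene end, the atom that takes the oxygen? The hydrogen member carries -0.14 e on C1 at the transition state of the hydrogen member. The other three carry -0.16 e on C1 at the transition state of the phenyl member, -0.17 e on C1 at the transition state of the methyl member and -0.17 e on C1 at the transition state of the ethyl member.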